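Let us begin with what the four paths share. The diene is `N#C/[CH:8]=[CH:6]/[CH:5]=[CH2:3]`, with the cyano group on C8 and a methylene end at C3. The alkene is `O=[N+]([O-])[CH:9]=[CH2:1]`, with the nitro group on C9 and a methylene end at C1. In every path the reacting atoms close a ring of six atoms at the transition state, two new carbon-carbon bonds form, and the product is a cyclohexene that carries both groups. Inside the diene, C3-C5 drops to a single bond, C6-C8 drops to a single bond, and C5-C6 rises to a double bond. In the alkene, C9-C1 drops to a single bond.

Now the fork. In the two meta paths the new bonds are C3-C9 and C8-C1: the methylene end of the diene meets the carbon with the nitro group, and the carbon with the cyano group meets the methylene end of the alkene. In the two ortho paths the new bonds are C3-C1 and C8-C9, methylene end to methylene end and substituted carbon to substituted carbon. Each pairing comes in an endo and an exo form, and these give different relative configurations at C8 and C9. The endo meta product is `N#C[C@@H]1C=CC[C@H]([N+](=O)[O-])C1`, the endo ortho product `N#C[C@H]1C=CCC[C@H]1[N+](=O)[O-]`, the exo meta product `N#C[C@@H]1C=CC[C@@H]([N+](=O)[O-])C1`, the exo ortho product `N#C[C@@H]1C=CCC[C@H]1[N+](=O)[O-]`.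

What do we want to know? How long is each new bond at each saddle point, and how far has it come? How high is each barrier from the common zero? Can a winner be named?

We take endo meta as our opening case. Its optimised saddle point shows C3-C9 at 2.27 Å and C8-C1 at 2.21 Å at the transition state of the endo meta path. A word on the yardstick for progress: the bond orders are of Wiberg's kind, in the IAO basis, at B3LYP-D3(BJ)/def2-SVP. On that scale, C3-C9 has covered 32% of the way to its product bond order at the transition state of the endo meta path, and C8-C1 has covered 37% of the way to its product bond order.

Next, endo ortho. Here the saddle point has C3-C1 at 2.06 Å and C8-C9 at 2.48 Å at the transition state of the endo ortho path. In bond order terms, C3-C1 has covered 45% of the way to its product bond order, while C8-C9 has covered 23% of the way to its product bond order. As for the sequence, at the transition state of the endo ortho path, C3-C1 is further along than C8-C9.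

Then exo meta. We find C3-C9 at 2.31 Å and C8-C1 at 2.19 Å at the transition state of the exo meta path. On the bond order scale, C3-C9 has covered 31% of the way to its product bond order, and C8-C1 has covered 38% of the way to its product bond order.

Finally exo ortho, where the geometry comes out with C3-C1 at 2.07 Å and C8-C9 at 2.48 Å at the transition state of the exo ortho path. Here C3-C1 has covered 44% of the way to its product bond order, and C8-C9 has covered 24% of the way to its product bond order. Again we ask about the sequence, and at the transition state of the exo ortho path, C3-C1 is further along than C8-C9. Across the board, the transition state is early in all four paths.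

Now we need energies, and a convention for them: what follows is electronic energy at ωB97M-V/def2-TZVP on geometries from B3LYP-D3(BJ)/def2-SVP in the gas phase wherever nothing else is named, with each barrier counted from the separated molecules.

The calculation gives endo meta a 16.8 kcal/mol barrier in electronic energy above the separated molecules at ωB97M-V/def2-TZVP//B3LYP-D3(BJ)/def2-SVP in the gas phase on the endo meta path. Endo ortho has a 17.7 kcal/mol barrier in electronic energy above the separated molecules at ωB97M-V/def2-TZVP//B3LYP-D3(BJ)/def2-SVP in the gas phase on the endo ortho path. Exo meta shows a 17.4 kcal/mol barrier in electronic energy above the separated molecules at ωB97M-V/def2-TZVP//B3LYP-D3(BJ)/def2-SVP in the gas phase on the exo meta path. Exo ortho comes to an 18.0 kcal/mol barrier in electronic energy above the separated molecules at ωB97M-V/def2-TZVP//B3LYP-D3(BJ)/def2-SVP in the gas phase on the exo ortho path. The four values span a range of 1.2 kcal/mol between the lowest and the highest value of the barrier in electronic energy above the separated molecules at ωB97M-V/def2-TZVP//B3LYP-D3(BJ)/def2-SVP in the gas phase in the series.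

Where does each path land? The computed products lie at a reaction energy on the endo meta path of -46.5 kcal/mol in electronic energy between the separate, relaxed molecules of the two sides at ωB97M-V/def2-TZVP//B3LYP-D3(BJ)/def2-SVP in the gas phase. For its exo partner we have a reaction energy on the exo meta path of -47.2 kcal/mol in electronic energy between the separate, relaxed molecules of the two sides at ωB97M-V/def2-TZVP//B3LYP-D3(BJ)/def2-SVP in the gas phase.

Let us set the paths side by side, one pair at a time. For the two endo paths, the barrier in electronic energy above the separated molecules at ωB97M-V/def2-TZVP//B3LYP-D3(BJ)/def2-SVP in the gas phase of the endo meta path and that of the endo ortho path lie 0.9 kcal/mol apart, which counts as about the same. Across both labels at once, going from the exo ortho path to the endo meta path lowers the barrier in electronic energy above the separated molecules at ωB97M-V/def2-TZVP//B3LYP-D3(BJ)/def2-SVP in the gas phase by 1.2 kcal/mol, from 18.0 kcal/mol to 16.8 kcal/mol. For the two meta paths, the barrier in electronic energy above the separated molecules at ωB97M-V/def2-TZVP//B3LYP-D3(BJ)/def2-SVP in the gas phase of the endo meta path and that of the exo meta path lie 0.6 kcal/mol apart, which counts as about the same. And on the verdict, the endo meta path and the exo meta path lie too close to name a winner.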